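The ring in which the bonds change has, at the saddle point, six reacting atoms, in the step `COC(=O)[c:6]1o[cH:2][cH:5][cH:7]1.C/[N:1]=[CH:3]/c1ccoc1>>COC(=O)[C@@:6]12O[C@@H:2]([CH:5]=[CH:7]1)[N:1](C)[C@H:3]2c1ccoc1`: C2, C5, C7 and C6 of the ester-bearing furan ring, and N1 and C3 of the imine. The step drawn here, read from left to right, is a hetero-Diels-Alder reaction of a diene with a heterodienophile. C6 carries the ester group, and C2 is the other carbon bonded to the ring oxygen, which stays bonded to both. C3 carries the other furan ring and N1 a methyl group. Two bonds form: C6-C3 forms between the ester-bearing carbon and the imine carbon, and C2-N1 forms between the opposite ring carbon and the imine nitrogen. C3-N1, C6-C7 and C5-C2 each drop to a single bond, and C7-C5 rises to a double bond.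

The saddle point and the minima on both sides were optimised at B3LYP-D3(BJ)/def2-SVP in the gas phase; each further level in this account is a single point on those structures. How high is the barrier at the level of the geometry, and what reaction energy stands beside it? What does each other level give for this saddle point, and how far does that number lie from the one at the geometry's own level?

Unless something else is named, an energy here is an electronic energy at B3LYP-D3(BJ)/def2-SVP in the gas phase and a barrier is counted from the separated molecules. The climb comes out as a barrier that comes to 26.2 kcal/mol above the separated molecules, in electronic energy at B3LYP-D3(BJ)/def2-SVP in the gas phase. Beside it the calculation places a 7.1 kcal/mol reaction energy between the separate, relaxed molecules of the two sides, in electronic energy at B3LYP-D3(BJ)/def2-SVP in the gas phase.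

What happens when the basis set changes and the functional of the geometry's level stays? One such single point yields a barrier that comes to 26.3 kcal/mol above the separated molecules, in electronic energy at B3LYP-D3(BJ)/6-31G(d)//B3LYP-D3(BJ)/def2-SVP in the gas phase. With it goes a 7.0 kcal/mol reaction energy between the separate, relaxed molecules of the two sides, in electronic energy at B3LYP-D3(BJ)/6-31G(d)//B3LYP-D3(BJ)/def2-SVP in the gas phase. Going from B3LYP-D3(BJ)/def2-SVP to B3LYP-D3(BJ)/6-31G(d)//B3LYP-D3(BJ)/def2-SVP, in electronic energy in the gas phase, moves the barrier, counted from the separated molecules, by 0.1 kcal/mol: the two values count as about the same. A further basis set brings a barrier that comes to 31.3 kcal/mol above the separated molecules, in electronic energy at B3LYP-D3(BJ)/def2-TZVP//B3LYP-D3(BJ)/def2-SVP in the gas phase. The step as drawn then carries a 13.2 kcal/mol reaction energy between the separate, relaxed molecules of the two sides, in electronic energy at B3LYP-D3(BJ)/def2-TZVP//B3LYP-D3(BJ)/def2-SVP in the gas phase. Going from B3LYP-D3(BJ)/def2-SVP to B3LYP-D3(BJ)/def2-TZVP//B3LYP-D3(BJ)/def2-SVP, in electronic energy in the gas phase, raises the barrier, counted from the separated molecules, by 5.1 kcal/mol.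

And when the basis set stays and the functional changes? That single point yields a barrier that comes to 22.7 kcal/mol above the separated molecules, in electronic energy at PBE0-D3(BJ)/def2-SVP//B3LYP-D3(BJ)/def2-SVP in the gas phase. For the step as drawn it returns a -1.5 kcal/mol reaction energy between the separate, relaxed molecules of the two sides, in electronic energy at PBE0-D3(BJ)/def2-SVP//B3LYP-D3(BJ)/def2-SVP in the gas phase. Going from B3LYP-D3(BJ)/def2-SVP to PBE0-D3(BJ)/def2-SVP//B3LYP-D3(BJ)/def2-SVP, in electronic energy in the gas phase, lowers the barrier, counted from the separated molecules, by 3.5 kcal/mol.

Two levels remain, and each differs from the geometry's level in both functional and basis set. One of them yields a barrier that comes to 28.5 kcal/mol above the separated molecules, in electronic energy at M06-2X/6-311+G(d,p)//B3LYP-D3(BJ)/def2-SVP in the gas phase. Its companion for the step as drawn is a 2.5 kcal/mol reaction energy between the separate, relaxed molecules of the two sides, in electronic energy at M06-2X/6-311+G(d,p)//B3LYP-D3(BJ)/def2-SVP in the gas phase. Going from B3LYP-D3(BJ)/def2-SVP to M06-2X/6-311+G(d,p)//B3LYP-D3(BJ)/def2-SVP, in electronic energy in the gas phase, raises the barrier, counted from the separated molecules, by 2.3 kcal/mol. The remaining level gives a barrier that comes to 30.9 kcal/mol above the separated molecules, in electronic energy at ωB97X-D/6-311+G(d,p)//B3LYP-D3(BJ)/def2-SVP in the gas phase. Next to it stands a 2.8 kcal/mol reaction energy between the separate, relaxed molecules of the two sides, in electronic energy at ωB97X-D/6-311+G(d,p)//B3LYP-D3(BJ)/def2-SVP in the gas phase. Going from B3LYP-D3(BJ)/def2-SVP to ωB97X-D/6-311+G(d,p)//B3LYP-D3(BJ)/def2-SVP, in electronic energy in the gas phase, raises the barrier, counted from the separated molecules, by 4.7 kcal/mol.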